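`C[CH2:9][CH:3](N)/[CH:7]=[CH:8]\[CH3:1]`

Three bonds have to be made or broken, C9-H1, C1-H1 and C3-C9, in the reaction `C[CH2:9][CH:3](N)/[CH:7]=[CH:8]\[CH3:1]>>N/[CH:3]=[CH:7]/[CH:8]=[CH2:1].C[CH3:9]`. In this step a carbon-hydrogen bond forms, a carbon-carbon bond breaks, a carbon-hydrogen bond breaks, two carbon-carbon single bonds become double bonds and a carbon-carbon double bond becomes a single bond; the steps of its class, steps that start from one molecule, taken from two public data sets and computed anew, all share this pattern of bonds between the same elements. For the class it counts which bonds change and which of them share an atom, nothing else in the molecule; no member has more than 9 non-hydrogen atoms.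

What is the starting molecule? It is `[CH3:1]/[CH:8]=[CH:7]\[CH:3](N)[CH2:9]C`, one open chain of six carbons with an amino group on C3. C3 also bears one hydrogen and is bonded to C7 and to the methylene carbon C9, whose other neighbour is a methyl group. C7 and C8 share a double bond, drawn cis, and each bears one hydrogen. C8 carries the methyl carbon C1, and one of the three hydrogens on C1 is H1.

What becomes of H1? C1-H1 breaks and C9-H1 forms, and H1 changes carbon, from C1 to C9. In the same step C3-C9 breaks.

What becomes of the carbon frame? C3-C7 rises to a double bond, C7-C8 drops to a single bond, and C1-C8 rises to a double bond.

What shape do the reacting atoms take at the saddle point? C1, H1, C9, C3, C7 and C8 form a ring of six atoms.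

What is new in the products? The step gives two molecules. One is the butadiene `[CH2:1]=[CH:8]/[CH:7]=[CH:3]/N`, with the amino group on its end carbon C3 and a methylene end at C1. The other is ethane, `C[CH3:9]`, in which C9 now bears the former H1.

Measured from the minimum at the reactant end of the path, the two barriers share one level, B3LYP-D3(BJ)/def2-SVP in the gas phase, which also gave geometries and harmonic frequencies; in this class one molecule passes through the saddle point. A barrier with zero-point energy is the electronic barrier plus the change in the energy that vibrations retain at absolute zero. For this step the calculation gives 60.6 kcal/mol in electronic energy and 56.2 kcal/mol with zero-point energy: its correction is -4.4 kcal/mol. Four in five of 30 counted steps of the class show a correction from -5.7 kcal/mol to -3.9 kcal/mol, median -4.6 kcal/mol; this step's correction lies inside that range. The rule to carry over: electronic barrier less 4.6 kcal/mol gives the barrier with zero-point energy, within 1.1 kcal/mol for at least four in five counted steps. What the median correction gives here, 56.0 kcal/mol, misses the computed 56.2 kcal/mol by 0.2 kcal/mol: inside the margin. This step's electronic barrier is better taken from ωB97M-V/def2-TZVP, which on the same geometries gives 70.8 kcal/mol.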